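Let us start with what the drawing tells us. The reactant is `C=[c:4]1o[cH:9][c:2](N)[c:3]1=C`, a five-membered ring holding one oxygen. C4 sits next to that oxygen and carries an exocyclic methylene group. C3 is its ring neighbour and carries the other exocyclic methylene group. C2 bears the amino group, and C9 is the ring carbon with one hydrogen, joined to the oxygen on the other side. The product is `C=[C:4]1O[CH:9]1[C:2](N)=[C:3]=C`. Here C4, the oxygen and C9 make a three-membered ring, and C9 holds a side chain that begins at C2.

So the bookkeeping is short. C4-C9 forms, and C4-C3 breaks. The reacting atoms C4, C3, C2 and C9 make up a ring of four atoms at the transition state.

What would one say with only the drawing in hand? The forecaster reasoned that the reactant's conjugated system is given up for a small ring and a cumulated chain, so that the step should cost energy. From this it expected a transition state close to the product side. The forecaster argued that cleavage of C4-C3 should come first, since the oxygen beside C4 and the amino group on C2 could support what the cleavage leaves. Closing C4-C9 was thought to pay its price before any such help would arrive. The forecaster pictured no intermediate, and it expected the opened centre at C4 to collapse onto C9 at once in a single stage. For the barrier the forecaster judged that a shift of this kind should lie above ordinary pericyclic values.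

Now we walk the path. Two conventions before any number: by bond order is meant the Wiberg bond order in the IAO basis, and what follows is electronic energy at B3LYP-D3(BJ)/def2-SVP in the gas phase wherever nothing else is named, with each barrier counted from the minimum at the reactant end of the path.

We look at the reactant end, at the distance from C4 across the ring to C9 and at the ring bond that C4 still has to C3: at 3% of the stretch of the path in which the bonds change the electronic energy at B3LYP-D3(BJ)/def2-SVP in the gas phase is 41.9 kcal/mol above the minimum at the reactant end of the path, with C4-C9 at 2.01 Å (bond order 0.05), C4-C3 at 1.56 Å (0.97).

Where does the top lie on this stretch? In the calculation, the transition state lies at 61% of the stretch of the path in which the bonds change. On that position, the blind forecast that the transition state would be late holds: judged by how far the bond changes have come, the transition state is late.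

How high is it? The climb to the saddle point comes out as a barrier in electronic energy above the minimum at the reactant end of the path at B3LYP-D3(BJ)/def2-SVP in the gas phase that comes to 91.5 kcal/mol. A single-point check on the same geometries yields a barrier in electronic energy above the minimum at the reactant end of the path at ωB97M-V/def2-TZVP//B3LYP-D3(BJ)/def2-SVP in the gas phase that comes to 91.7 kcal/mol. The blind forecast of 50.0 kcal/mol for the barrier in electronic energy above the minimum at the reactant end of the path at B3LYP-D3(BJ)/def2-SVP in the gas phase lies 41.5 kcal/mol under the calculated value.

Next we ask about the two bonds at C4 relative to each other. Concerning the sequence, the blind forecast that C4-C3 would change before C4-C9 along the path stays open: the calculation does not settle it. As for the number of stages, the forecast that the path would run in one stage holds: along the path the bonds change in one stage.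

Finally we go to the product end and look again at the same two distances, now with C4 in the three-membered ring: at 97% of the stretch of the path in which the bonds change the electronic energy at B3LYP-D3(BJ)/def2-SVP in the gas phase is 72.7 kcal/mol above the minimum at the reactant end of the path, with C4-C9 at 1.47 Å (bond order 0.94), C4-C3 at 2.33 Å (0.07).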